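What barrier and what transition state does this rearrangement have? The forecaster saw the two structures, the bonds that change, the level and the medium, and it saw no number of the calculation. The step as drawn is `CC(C)(C)/[CH:1]=[CH:5]/[C:4](C)(C)[O:7][C:9]#[N:6]>>CC(C)(C)[C@H:1]([CH:5]=[C:4](C)C)[N:6]=[C:9]=[O:7]`. As drawn, from left to right, this step is a [3,3]-sigmatropic rearrangement of an allylic cyanate or thiocyanate to an isocyanate or isothiocyanate.

The drawing can be read directly. C1 carries a tert-butyl group, and C4 carries two methyl groups, which makes C4 a tertiary carbon bonded to O7. O7 is joined to C9, and C9 shares a triple bond with N6. N6-C1 forms and O7-C4 breaks. C5-C1 drops to a single bond and N6-C9 drops to a double bond, while C4-C5 and C9-O7 each rise to a double bond. The reacting atoms C1, C5, C4, O7, C9 and N6 form a ring of six atoms at the transition state.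

The forecaster reasoned that the double bonds of the isocyanate and the trisubstituted alkene should outweigh the single and triple bonds of the cyanate. It reasoned that the shift should therefore release much energy and that the transition state should be early. The forecaster expected O7-C4 to be only moderately stretched and N6-C1 to stay long. The forecaster thought the tert-butyl group on C1 would also keep N6-C1 long. The forecaster argued that the tertiary C4 would bring the barrier down further.

The calculation starts with the nature of the path. The saddle point has a single imaginary frequency of 177i cm-1, and the path runs in one stage. The distances of the two drawn bonds are the next question. For the forming bond, the optimised structures give N6-C1 measuring 1.45 Å at the product end of the path and N6-C1 measuring 2.60 Å at the transition state. The forecast of 2.15 Å for N6-C1 is 0.45 Å shorter than the calculated value. For the bond that breaks, they give O7-C4 measuring 1.52 Å at the reactant end of the path and O7-C4 measuring 2.13 Å at the transition state. The forecast of 2.05 Å for O7-C4 is 0.08 Å shorter than the calculated value and counts as a hit.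

With the geometry in hand, the energies can be taken up. Here the level is ωB97M-V/def2-TZVP//B3LYP-D3(BJ)/def2-SVP in the gas phase, energies are told in electronic energy and a barrier is measured from the minimum at the reactant end of the path, save where something else is named. The step as a whole carries a -23.1 kcal/mol reaction energy between the minima at the two ends of the path, in electronic energy at ωB97M-V/def2-TZVP//B3LYP-D3(BJ)/def2-SVP in the gas phase. The climb to the saddle point is the remaining energy question. On the geometries optimised at B3LYP-D3(BJ)/def2-SVP, the saddle point's and those of the minima on both sides, the barrier in electronic energy above the minimum at the reactant end of the path in the gas phase comes to 8.6 kcal/mol at B3LYP-D3(BJ)/def2-SVP, 18.1 kcal/mol at M06-2X/6-31G(d), 16.8 kcal/mol at M06-2X/def2-TZVP, 12.0 kcal/mol at PBE0-D3(BJ)/def2-SVP and 14.5 kcal/mol at ωB97M-V/def2-TZVP. The blind forecast of 21.0 kcal/mol for the barrier in electronic energy above the minimum at the reactant end of the path at ωB97M-V/def2-TZVP//B3LYP-D3(BJ)/def2-SVP in the gas phase lies 6.5 kcal/mol over the calculated value.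

The look of the transition state is read from the bonds of the ring. By bond order is meant the Wiberg bond order in the IAO basis, by charge the IAO charge, at B3LYP-D3(BJ)/def2-SVP. The saddle point shows N6-C1 with a bond order of 0.13 at the transition state and O7-C4 with a bond order of 0.25. The allyl part of the ring has C5-C1 with a bond order of 1.57 and C4-C5 with a bond order of 1.34. The cyanate part has C9-O7 with a bond order of 1.51 and N6-C9 with a bond order of 2.40. Turning to progress, N6-C1 has covered 13% of the way to its product bond order, while O7-C4 has covered 67% of the way to its product bond order. The two forming and breaking bonds have made 40% of their change in bond order on average. The calculation assigns a synchronicity of 0.33 at the transition state. The motion across the saddle point tells the same two bonds apart: N6-C1 makes up 41% of the stretching of the two forming and breaking bonds in the imaginary mode, and O7-C4 makes up 59% of the stretching of the two forming and breaking bonds in the imaginary mode. At the transition state, O7-C4 is further along than N6-C1. The blind forecast that the transition state would be early does not hold: the transition state is central.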